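The bonds to be made and broken carry their atom labels in the reaction as drawn: `CC(=O)c1cccc([C:4]#[N+:8][S-:3])c1.Br[C:1]#[CH:5]>>CC(=O)c1cccc(-[c:4]2[n:8][s:3][c:1](Br)[cH:5]2)c1`. As drawn, from left to right, this step is a 1,3-dipolar cycloaddition of a nitrile sulfide to an alkyne. Two bonds form, C4-C5 and S3-C1, and the drawing marks none as broken. One reactant, `CC(=O)c1cccc([C:4]#[N+:8][S-:3])c1`, is the nitrile sulfide: C4 is triple-bonded to N8, N8 bears a formal positive charge and is joined to S3, and S3 bears a formal negative charge. On its other side, C4 carries a benzene ring, and that ring has an acetyl group meta to the position bonded to C4. The other reactant, `[CH:5]#[C:1]Br`, is a terminal alkyne: a triple bond joins C1 and C5, C1 carries the bromine, and C5 carries the hydrogen. The two ends of the nitrile sulfide each take one alkyne carbon, with C4 bonding to the hydrogen-bearing C5 and S3 bonding to the bromine-bearing C1. The product, `CC(=O)c1cccc(-[c:4]2[cH:5][c:1](Br)[s:3][n:8]2)c1`, contains a five-membered ring with the sequence C4, N8, S3, C1, C5. In that ring, bromine stands on C1 beside S3, hydrogen stands on C5, and the acetyl-bearing benzene ring stands on C4 beside N8. The formal charges of the nitrile sulfide are absent from the product as drawn. C4-N8 and C5-C1, each drawn triple in its reactant, are ring bonds of the product. No structure was relaxed in a solvent model: each such model acts on the gas-phase geometries as they are; the zero of every barrier is the separated molecules; every barrier here is an electronic energy at B3LYP-D3(BJ)/def2-SVP. For this step a barrier of 7.9 kcal/mol in the gas phase stands beside one of 9.0 kcal/mol in a conductor-like polarizable continuum model of toluene; that makes a shift of +1.1 kcal/mol. Taking the 413 counted steps of the class together, the median shift of the barrier is +1.3 kcal/mol; eight of ten lie between +1.0 kcal/mol and +2.0 kcal/mol; this step is one of the counted; it lies within that span. Where a further step of this class comes in, the estimate of the barrier in the conductor-like model of toluene is the value in the gas phase plus 1.3 kcal/mol; that estimate has a margin of 0.7 kcal/mol, the farthest that the span runs from its median; the margin tells how well the one medium's barrier can stand in for the other's, nothing on the continuum model's accuracy; with 0.7 kcal/mol of margin on 1.3 kcal/mol, eight cases of ten share the sign of the shift, while its size runs from +1.0 kcal/mol to +2.0 kcal/mol. Taking this step as the case, 7.9 kcal/mol plus 1.3 kcal/mol is 9.2 kcal/mol; computed in the conductor-like model of toluene, the barrier is 9.0 kcal/mol; the gap, 0.2 kcal/mol, lies inside the margin; the barrier in the gas phase, left as it is, lies 1.1 kcal/mol from the value computed in the conductor-like model of toluene.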